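`C=C[C:7]([CH:3]=[CH2:4])=[O:2].C1C[CH:9]=[CH:8]O1`

Exam question: do the bonds C4-C9 and O2-C8 have to be made, and which bonds lose their double-bond status, in the step `C=C[C:7]([CH:3]=[CH2:4])=[O:2].C1C[CH:9]=[CH:8]O1>>C=C[C:7]1=[CH:3][CH2:4][C@H:9]2CCO[C@H:8]2[O:2]1`?

As drawn, from left to right, this step is a hetero-Diels-Alder reaction of a heterodiene with an alkene.

The left side holds two molecules. One is divinyl ketone, `C=C[C:7](=[O:2])[CH:3]=[CH2:4]`: its carbonyl carbon C7 carries O2 through a double bond, and it also carries two vinyl groups, one of them made up of C3 and C4, with C4 as a terminal methylene carbon. The heterodiene is the chain O2, C7, C3, C4. The other molecule is a dihydrofuran, `[CH:9]1=[CH:8]OCC1`, a five-membered ring with one oxygen atom and the double bond C9-C8; C8 is bonded to the ring oxygen, and C9 to a ring methylene carbon. The right side holds a single bicyclic molecule, `C=C[C:7]1=[CH:3][CH2:4][C@H:9]2CCO[C@H:8]2[O:2]1`. C4-C9 and O2-C8 are new bonds on this side, and no pair of atoms comes apart. C7-O2, C4-C3 and C9-C8 each drop to a single bond, and C3-C7 rises to a double bond. The new six-membered ring, made up of O2, C7, C3, C4, C9 and C8, shares C9-C8 with the five-membered ring. C8 now carries two oxygen atoms and one hydrogen, C9 carries one hydrogen, and both are drawn as defined stereocentres. The remaining vinyl group sits on C7.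

By reaction energy is meant the difference between the separate, relaxed molecules of the two sides; the two levels differ in how the energy is computed, not in the structures: the geometries are those of B3LYP-D3(BJ)/def2-SVP; all energies are electronic energies in the gas phase.

This step's reaction energy reads -30.4 kcal/mol at B3LYP/def2-SVP and -37.5 kcal/mol at B3LYP-D3(BJ)/def2-SVP; the shift is -7.1 kcal/mol.

Within the class, over 174 counted steps, shifts run from -8.8 kcal/mol to -5.6 kcal/mol in eight cases of ten, with a median of -6.8 kcal/mol; this step is among those counted and lies inside that span.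

Given a further step of the class, its reaction energy at B3LYP/def2-SVP less 6.8 kcal/mol stands for the one at B3LYP-D3(BJ)/def2-SVP; 2.0 kcal/mol is the margin (how far that span reaches from its median); the margin is on the shift between the two levels alone, not on how accurate either level is.

Worked on this step, -30.4 kcal/mol less 6.8 kcal/mol makes -37.2 kcal/mol; at B3LYP-D3(BJ)/def2-SVP the calculation gives -37.5 kcal/mol; the two values lie 0.3 kcal/mol apart, inside the margin.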